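On both sides of this step the molecule stays the same, with every bond in place and each ring intact: `c1(ccc(cc1)Cl)/N=c1/s[n:6]([CH3:1])[c:4]([n:9]1)-[c:7]1[cH:2]ccc[c:5]1[Cl:3]`. The moving part is C4-C7, the single bond from the sulfur-containing ring to the chlorine-bearing benzene ring. In the sulfur ring, N6 lies between sulfur and C4, and N9 lies between C4 and the carbon that carries the imine with its own chlorophenyl group. On the benzene ring, C5 and C2 flank C7. What happens here is the passage of two joined aromatic rings through one plane. Of the four atoms beside the axis, N6 bears a methyl group, N9 is bare, C5 bears a chlorine and C2 bears a hydrogen. In the flat form N6 lines up with C2, and N9 with C5. Both energies and geometries come from a neural network potential, OrbMol v2.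

The forecaster began with the contacts around the axis and placed the rings far out of one plane at the start, since the methyl on N6 and the chlorine Cl3 could not both sit near that plane. A weak pull of conjugation between the rings was judged to lose against those contacts, and the chlorine was thought able to lean toward the lone-pair side, which left the twist a little short of perpendicular. The forecaster rated this flat form the easier of the available pair, with Cl3 facing bare N9 and meeting only lone-pair repulsion and a tight contact, while the methyl faced H2. The worse pairing, methyl against chlorine, was avoided, and the outward splay of the angles at the sulfur ring was taken to relieve the contacts somewhat. Penalties still added up in that reckoning, a methyl-to-hydrogen clash like the one in an ortho-substituted biaryl and an electrostatic push between chlorine and nitrogen. Regained conjugation and angle bending were counted as partial repayment, and the barrier was put at a moderate height.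

Now the calculation itself, beginning with the axis. At the transition state the twist about C4-C7 comes to 1°; it is about 65° in the first minimum and about 70° in the second minimum. The guess for the twist at the start, 68°, lay about 3° too wide. At the transition state the torsion angle N6-C4-C7-C5 comes to 179°. The contacts come next. At the saddle point, where N6 meets C2, H1···H2 is down to 2.00 Å. Where N9 passes C5, N9···Cl3 closes to 2.82 Å at the saddle. The axis and its neighbouring angle complete the geometry. C4-C7 passes from 1.48 Å in the first minimum to 1.49 Å in the transition structure and to 1.48 Å in the second minimum. The angle N6-C4-C7 moves from 121° through 124° at the saddle point to 120°. The potential stands in for ωB97M-V/def2-TZVPD.

The energies come from the same run along the same path. Gas-phase electronic energy is meant, measured from the starting form, unless said otherwise. The passage takes a climb of 12.8 kcal/mol in electronic energy to the saddle point and amounts to a barrier of 14.1 kcal/mol in free energy at 298 K, Grimme's treatment of low modes. The path was traced from one starting conformer. The guess of 7.5 kcal/mol for the barrier in electronic energy proved 5.3 kcal/mol too low. The end lies at 0.4 kcal/mol in electronic energy against the start, which counts as level, and in free energy at 298 K, the end minus the start is 0.2 kcal/mol. The passage with N6 facing C5 was not computed.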